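A forecaster could see the structures, the bonds that change, the level and the medium of this step, and it could see no number of the calculation. The step as drawn is `C=C/[CH:5]=[N+:8](\C)[CH2-:4].C/[CH:6]=[CH:7]\CC#N>>C=C[C@@H:5]1[N:8](C)[CH2:4][C@H:6](C)[C@@H:7]1CC#N`. The step drawn here, read from left to right, is a 1,3-dipolar cycloaddition of an azomethine ylide to an alkene. Partner A is `C=C/[CH:5]=[N+:8](/[CH2-:4])C`, which bears C4, C5 and N8, and partner B is `C/[CH:6]=[CH:7]\CC#N`, which bears C6 and C7. Bonds C5-C7 and C4-C6 form, so a ring of five atoms closes through N8. In partner A, C4 is a bare methylene end, C5 carries a vinyl group and N8 carries a methyl group. In partner B, C6 carries a methyl group and C7 carries a cyanomethyl group, with a methylene between C7 and the cyano group.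

The forecaster reasoned that the high-lying filled orbital of the ylide would meet the empty orbital of an essentially unactivated alkene. It reasoned that the insulated cyano group would offer only a mild inductive pull. The forecaster expected the vinyl group to spread the coefficient at C5 and to raise the barrier slightly. The forecaster judged that the barrier should be low yet not negligible. A strongly exothermic step was expected, with a transition state reached before much geometric reorganisation. The forecaster inferred that the transition state should be early and that both forming distances should be long. The forecaster reasoned that the unsubstituted C4 end should be the most nucleophilic terminus and that C4-C6 should be the shorter contact. C5-C7 was expected to be the longer contact, held back by the vinyl group on C5 and by the cyanomethyl group on C7.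

The energy of the step comes next. What follows is electronic energy with zero-point energy at ωB97M-V/def2-TZVP on geometries from B3LYP-D3(BJ)/def2-SVP in the gas phase, with each barrier counted from the separated molecules, wherever nothing else is named. The climb to the saddle point comes out as a barrier that comes to 7.8 kcal/mol above the complex of the two partners, in electronic energy with zero-point energy at ωB97M-V/def2-TZVP//B3LYP-D3(BJ)/def2-SVP in the gas phase. A further figure is a barrier that comes to 8.4 kcal/mol above the separated molecules, in electronic energy with zero-point energy at B3LYP/6-31G(d)//B3LYP-D3(BJ)/def2-SVP in the gas phase. The figure for comparison is a barrier that comes to 0.6 kcal/mol above the separated molecules, in electronic energy with zero-point energy at ωB97M-V/def2-TZVP//B3LYP-D3(BJ)/def2-SVP in the gas phase. The blind forecast of 13.0 kcal/mol for the barrier in electronic energy with zero-point energy above the separated molecules at ωB97M-V/def2-TZVP//B3LYP-D3(BJ)/def2-SVP in the gas phase lies 12.4 kcal/mol over the calculated value. Across the whole step stands a reaction energy that comes to -64.5 kcal/mol between the separate, relaxed molecules of the two sides, in electronic energy with zero-point energy at ωB97M-V/def2-TZVP//B3LYP-D3(BJ)/def2-SVP in the gas phase.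

Reshaping the partners for the saddle point has its price, beginning with an electronic distortion energy of partner A of 7.2 kcal/mol at B3LYP-D3(BJ)/def2-SVP in the gas phase. For the other molecule the price is an electronic distortion energy of partner B of 8.5 kcal/mol at B3LYP-D3(BJ)/def2-SVP in the gas phase. Against these stands an electronic interaction energy of -21.0 kcal/mol between the two distorted partners at the transition state at B3LYP-D3(BJ)/def2-SVP in the gas phase.

The geometry of the saddle point is the next question. The optimised structure has C5-C7 measuring 2.54 Å at the transition state. The forecast of 2.38 Å for C5-C7 is 0.16 Å shorter than the calculated value. The other forming bond appears as C4-C6 measuring 2.28 Å. The forecast of 2.22 Å for C4-C6 is 0.06 Å shorter than the calculated value and counts as a hit. The path ends with C5-C7 measuring 1.59 Å at the product end of the path and C4-C6 measuring 1.56 Å.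

How far the bonding has come remains to be read from the electrons. Charges are IAO charges and bond orders are Wiberg bond orders in the IAO basis, at B3LYP-D3(BJ)/def2-SVP. Along the path the bonds change in one stage. The forming bonds appear at the saddle point with a C5-C7 bond order of 0.23 at the transition state and a C4-C6 bond order of 0.33. The bonds of the two partners stand there with a C5-N8 bond order of 1.27, an N8-C4 bond order of 1.30 and a C7-C6 bond order of 1.58. C5-C7 stands at 23% of its change in bond order, and C4-C6 stands at 32% of its change in bond order. On average the two forming bonds stand at 27% of their change in bond order. The blind forecast that the transition state would be early holds: the saddle point is early.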